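`N#CCC1(CC#N)CC(=[S:3])C1.C[C:7](=[O:4])[O:8][OH:2]`

I start with what is drawn. I see a four-membered carbon ring. One ring carbon bears the thiocarbonyl group, and its sulfur is S3. Two ring methylene groups flank that carbon. The ring carbon across from it carries two cyanomethyl groups. The other molecule is a peracid. A methyl group sits on C7, O4 is double-bonded to C7, and C7 also holds O8. O8 is joined to O2, and H2 closes the chain on O2.

I write the step out: `N#CCC1(CC#N)CC(=[S:3])C1.C[C:7](=[O:4])[O:8][OH:2]>>N#CCC1(CC#N)CC(=[S:3]=[O:2])C1.C[C:7]([OH:4])=[O:8]`.

Now I read off the changes. S3-O2 forms. H2-O4 forms. O2-H2 breaks. O2-O8 breaks. O2 ends up on S3 and H2 ends up on O4. C7-O4 drops to a single bond. O8-C7 rises to a double bond.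

The step drawn here, read from left to right, is an oxidation of a thiocarbonyl compound at sulfur to a sulfine (a thiocarbonyl oxide) by a peracid.

How high is the barrier of this step? And which barrier do I mean? I take one saddle point and go through its numbers one at a time.

I fix my convention: energies are given in electronic energy at ωB97M-V/def2-TZVP//B3LYP-D3(BJ)/def2-SVP in the gas phase and a barrier is counted from the separated molecules, unless something else is named. The calculation finds an 18.4 kcal/mol barrier in electronic energy above the separated molecules at ωB97M-V/def2-TZVP//B3LYP-D3(BJ)/def2-SVP in the gas phase.

That is my starting point. Zero-point energy comes in now. With it the saddle point has a 17.7 kcal/mol barrier in electronic energy with zero-point energy above the separated molecules at ωB97M-V/def2-TZVP//B3LYP-D3(BJ)/def2-SVP in the gas phase. The barrier, counted from the separated molecules, moves by 0.7 kcal/mol when electronic energy with zero-point energy takes the place of electronic energy at B3LYP-D3(BJ)/def2-SVP in the gas phase: the two values count as about the same.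

Enthalpy is my next stop. Here I write down a 17.9 kcal/mol barrier in enthalpy above the separated molecules at ωB97M-V/def2-TZVP//B3LYP-D3(BJ)/def2-SVP in the gas phase. The barrier, counted from the separated molecules, moves by 0.5 kcal/mol when enthalpy takes the place of electronic energy at B3LYP-D3(BJ)/def2-SVP in the gas phase: the two values count as about the same.

Free energy comes next, and I take the harmonic treatment first. The computed step carries a 28.1 kcal/mol barrier in free energy (harmonic, 1 atm) above the separated molecules at ωB97M-V/def2-TZVP//B3LYP-D3(BJ)/def2-SVP in the gas phase. The barrier, counted from the separated molecules, rises by 9.7 kcal/mol when free energy (harmonic, 1 atm) takes the place of electronic energy at B3LYP-D3(BJ)/def2-SVP in the gas phase.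

What about the low modes? Treated this way, the step carries a 30.2 kcal/mol barrier in free energy (low modes after Grimme, 1 atm) above the separated molecules at ωB97M-V/def2-TZVP//B3LYP-D3(BJ)/def2-SVP in the gas phase. The barrier, counted from the separated molecules, rises by 11.8 kcal/mol when free energy (low modes after Grimme, 1 atm) takes the place of electronic energy at B3LYP-D3(BJ)/def2-SVP in the gas phase.

One choice remains. The standard state of a dissolved species is the fixed reference concentration at which its free energy is quoted. On that reference the harmonic treatment yields a 26.2 kcal/mol barrier in free energy (harmonic, 1 M) above the separated molecules at ωB97M-V/def2-TZVP//B3LYP-D3(BJ)/def2-SVP in the gas phase. The low-mode treatment yields a 28.3 kcal/mol barrier in free energy (low modes after Grimme, 1 M) above the separated molecules at ωB97M-V/def2-TZVP//B3LYP-D3(BJ)/def2-SVP in the gas phase.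

Now I hold the geometries still and change only the level. What does each level make of this saddle point? I set them side by side: with the saddle point and the minima on both sides kept as optimised at B3LYP-D3(BJ)/def2-SVP, the barrier in electronic energy above the separated molecules in the gas phase comes to 7.6 kcal/mol at B3LYP-D3(BJ)/def2-SVP, 7.8 kcal/mol at B3LYP-D3(BJ)/6-31G(d), 11.3 kcal/mol at PBE0-D3(BJ)/def2-SVP and 18.4 kcal/mol at ωB97M-V/def2-TZVP.

I compare two of them with the level that made the geometry. With B3LYP-D3(BJ)/def2-SVP as the reference, B3LYP-D3(BJ)/6-31G(d)//B3LYP-D3(BJ)/def2-SVP moves the barrier, counted from the separated molecules, by no more than 0.2 kcal/mol, in electronic energy in the gas phase: the two values count as about the same. With B3LYP-D3(BJ)/def2-SVP as the reference, PBE0-D3(BJ)/def2-SVP//B3LYP-D3(BJ)/def2-SVP gives a barrier, counted from the separated molecules, that is 3.7 kcal/mol higher, in electronic energy in the gas phase.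

Where does the step lead? The step shows a reaction energy that comes to -55.8 kcal/mol in electronic energy between the minima at the two ends of the path at ωB97M-V/def2-TZVP//B3LYP-D3(BJ)/def2-SVP in the gas phase. It also shows a reaction energy that comes to -46.7 kcal/mol in electronic energy between the minima at the two ends of the path at B3LYP-D3(BJ)/def2-SVP in the gas phase.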